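`Clc1ccc([N:3]=[N+:8]=[N-:2])cc1.CS(=O)(=O)/[CH:7]=[CH:9]/C`

Notes to self on this one, starting from what sits where. The azide carries a para-chlorophenyl ring on N3, the nitrogen bound directly to that ring. N8 is the central nitrogen, and N2 is the terminal one, with no substituent. On the alkene partner, C7 carries the methylsulfonyl group and C9 carries a methyl group, and each of the two carbons keeps one hydrogen. The whole change as drawn:

`Clc1ccc([N:3]=[N+:8]=[N-:2])cc1.CS(=O)(=O)/[CH:7]=[CH:9]/C>>CS(=O)(=O)[C@@H:7]1[N:3](c2ccc(Cl)cc2)[N:8]=[N:2][C@H:9]1C`

As drawn, from left to right, this step is a 1,3-dipolar cycloaddition of an azide to an alkene.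

Reading the labels across the arrow: N3 ends up bonded to C7, the carbon with the sulfonyl group, and N2 ends up bonded to C9, the carbon with the methyl group. The nitrogen with the aryl ring and the carbon with the sulfonyl group become neighbours in the product. Two bonds form, N3-C7 and N2-C9. C7-C9 drops to a single bond, and N3-N8 drops to a single bond as well. The bonds to the chlorine, the sulfonyl group and the methyl group stay as drawn. At the saddle point the reacting atoms N3, N8, N2, C9 and C7 form a ring of five atoms.

The saddle point and the minima on both sides were optimised at B3LYP-D3(BJ)/def2-SVP in gas phase, and every other level here is a single point on those geometries. Two things to pin down: how high is the barrier at each level, and how far does each number sit from the value at the geometry's own level?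

For everything below, unless the sentence names something else, read every energy as electronic energy at B3LYP-D3(BJ)/def2-SVP in the gas phase and every barrier as measured from the separated molecules. The geometry's own level puts the step at a 9.7 kcal/mol barrier at B3LYP-D3(BJ)/def2-SVP in the gas phase, in electronic energy, above the separated molecules. The first single point uses another basis set and gives a 9.8 kcal/mol barrier at B3LYP-D3(BJ)/6-31G(d)//B3LYP-D3(BJ)/def2-SVP in the gas phase, in electronic energy, above the separated molecules. The second uses another basis set again and gives a 16.1 kcal/mol barrier at B3LYP-D3(BJ)/def2-TZVP//B3LYP-D3(BJ)/def2-SVP in the gas phase, in electronic energy, above the separated molecules. The third brings in another functional and gives a 21.2 kcal/mol barrier at ωB97X-D/def2-TZVP//B3LYP-D3(BJ)/def2-SVP in the gas phase, in electronic energy, above the separated molecules.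

What about the energy of the whole step, in the same order? The geometry's own level comes with a -32.5 kcal/mol reaction energy at B3LYP-D3(BJ)/def2-SVP in the gas phase, in electronic energy, between the separate, relaxed molecules of the two sides. The first single point gives a -32.0 kcal/mol reaction energy at B3LYP-D3(BJ)/6-31G(d)//B3LYP-D3(BJ)/def2-SVP in the gas phase, in electronic energy, between the separate, relaxed molecules of the two sides. The second gives a -22.2 kcal/mol reaction energy at B3LYP-D3(BJ)/def2-TZVP//B3LYP-D3(BJ)/def2-SVP in the gas phase, in electronic energy, between the separate, relaxed molecules of the two sides. The third gives a -27.6 kcal/mol reaction energy at ωB97X-D/def2-TZVP//B3LYP-D3(BJ)/def2-SVP in the gas phase, in electronic energy, between the separate, relaxed molecules of the two sides.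

Now the barriers again, each one set against the geometry's own level. For the first single point, with B3LYP-D3(BJ)/def2-SVP as the reference, B3LYP-D3(BJ)/6-31G(d)//B3LYP-D3(BJ)/def2-SVP moves the barrier, counted from the separated molecules, by no more than 0.1 kcal/mol, in electronic energy in the gas phase: the two values count as about the same. For the second, with B3LYP-D3(BJ)/def2-SVP as the reference, B3LYP-D3(BJ)/def2-TZVP//B3LYP-D3(BJ)/def2-SVP gives a barrier, counted from the separated molecules, that is 6.4 kcal/mol higher, in electronic energy in the gas phase. For the third, with B3LYP-D3(BJ)/def2-SVP as the reference, ωB97X-D/def2-TZVP//B3LYP-D3(BJ)/def2-SVP gives a barrier, counted from the separated molecules, that is 11.5 kcal/mol higher, in electronic energy in the gas phase.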